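Student: In `[H]/N=[C:3](\C=C)[C:8](=C)C.[NH3:9]>>[H]/N=[CH:3]\C=C.C=[C:8](C)[NH2:9]`, which bonds have to be made and broken, what does the barrier of this step come to in two kinds of calculation, and what is there to allow for on a next step of its kind?

Tutor: The steps classed with this one are steps that start from two molecules, taken from a public data set and computed anew; they share one pattern of bonds with it: a carbon-hydrogen bond forms, a carbon-nitrogen bond forms, a carbon-carbon bond breaks and a hydrogen-nitrogen bond breaks. The class takes in which changing bonds share an atom and leaves out all else in a structure; in size the members go up to 10 non-hydrogen atoms. Here, by label, C3-H9 and C8-N9 form, while N9-H9 and C8-C3 break. One reactant is an imine. Its carbon C3 is double-bonded to a nitrogen that carries one hydrogen, and C3 also bears a vinyl group and C8. C8 is the inner carbon of an isopropenyl group: it holds a methylene end by a double bond, a methyl group, and its single bond to C3. The other reactant is ammonia, with N9 as its nitrogen and H9 as one of its three hydrogens. At the saddle point C3, H9, N9 and C8 form a ring of four atoms. One product is an imine whose C3 now bears the former H9 in the place of C8; the other has C8 bearing the amino group of N9 in the place of C3. The geometries come from B3LYP-D3(BJ)/def2-SVP; the barriers, electronic energies in the gas phase, count from the separated molecules. At B3LYP-D3(BJ)/def2-SVP this step's barrier is 75.7 kcal/mol, at ωB97M-V/def2-TZVP 83.4 kcal/mol: a move by +7.7 kcal/mol. The class's own record, 90 steps computed alike: a median move of +7.3 kcal/mol, eight of ten from +3.6 kcal/mol to +8.7 kcal/mol: this step lies inside that span. With the median of the class added, the barrier at B3LYP-D3(BJ)/def2-SVP met the one at ωB97M-V/def2-TZVP within 3.7 kcal/mol in eight of ten or more of the counted steps; the same sum and allowance serve for a next step computed alike. Taken as it is, this step's barrier at B3LYP-D3(BJ)/def2-SVP misses the one at ωB97M-V/def2-TZVP by 7.7 kcal/mol; the sum with the median, 83.0 kcal/mol, is 0.4 kcal/mol off, within the allowance. This step is one of the 90 steps counted.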